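Question: for the reaction `[O:2]=[C:5]=[CH2:6].[H]/N=C/[C:4](=[N:8]/[H])[NH2:9]>>[H]/N=C/[C:4]#[N:8].[CH3:6][C:5](=[O:2])[NH2:9]`, state which bonds change, follow them along the computed path, locate the transition state, and give the barrier.

Answer. Two bonds have to be made, C6-H8 and C5-N9, and two have to be broken, H8-N8 and N9-C4. The partners are `[O:2]=[C:5]=[CH2:6]` and `[H]/N=C/[C:4](=[N:8]/[H])[NH2:9]`. In the second of these, C4 carries both the amino nitrogen N9 and the imine nitrogen N8, and N8 carries H8. In the other partner, C5 stands between O2 and the methylene carbon C6. The products are `[H]/N=C/[C:4]#[N:8]` and `[CH3:6][C:5](=[O:2])[NH2:9]`. The amino group thus leaves C4 and ends on C5, while H8 leaves N8 and ends on C6. As drawn, C4-N8 rises to a triple bond and C6-C5 drops to a single bond. Six of the seven named atoms make up a ring at the transition state: C5, C6, H8, N8, C4 and N9. O2 stands outside that ring.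

Three things are open. Where on the path does the transition state lie? Does the hydrogen leave N8 and arrive at C6 in one motion, or in two? How high is the barrier?

Two conventions come before any number. On energies, barriers are counted from the complex of the two partners; unless something else is named they are given in electronic energy, in the gas phase, at B3LYP-D3(BJ)/def2-SVP. On bonds, the bond orders are of Wiberg's kind, in the IAO basis.

The path is followed from the reactant end. The things to look at there are the two gaps that have to close, from N9 to C5 and from H8 to C6, and the two bonds that are still to be given up. 1% into the stretch of the path in which the bonds change, the electronic energy at B3LYP-D3(BJ)/def2-SVP in the gas phase stands at 7.6 kcal/mol above the complex of the two partners; C6-H8 is 2.51 Å long (bond order 0.01), C5-N9 is 2.35 Å long (0.11), H8-N8 is 1.03 Å long (0.90), N9-C4 is 1.40 Å long (1.09).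

Next comes a point near the middle of the stretch. The same four contacts are read again, each against its value at the start, and the energy with them. 51% into that stretch the energy stands at 21.6 kcal/mol; C6-H8 is 1.84 Å long (bond order 0.12), C5-N9 is 1.61 Å long (0.69), H8-N8 is 1.05 Å long (0.76), N9-C4 is 1.54 Å long (0.87).

Where does the saddle point stand in relation to this point? In the calculation, the transition state comes at 61% of the stretch of the path in which the bonds change. By the measure of the bond changes themselves, judged by how far the bond changes have come, the transition state is central.

How do the two bonds at N9 compare at the saddle point? N9 is the atom that is handed over from C4 to C5, and C5-N9 is further along than N9-C4 at the transition state. The new bond at C6 can be set against the new bond at C5 in the same way: at the transition state, C6-H8 is less advanced than C5-N9.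

Now the hydrogen. H8 has one bond to give up and one to take on, and the question is whether these two events are separate along the path. The computed bond orders settle it: along the path H8-N8 and C6-H8 change together. As to the overall form of the profile, the path has a single stage.

Last, the height of the climb. The path followed above has a barrier of 27.7 kcal/mol in electronic energy above the complex of the two partners at B3LYP-D3(BJ)/def2-SVP in the gas phase. A single-point energy on the same geometries yields a barrier of 33.7 kcal/mol in electronic energy above the complex of the two partners at ωB97M-V/def2-TZVP//B3LYP-D3(BJ)/def2-SVP in the gas phase.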